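I start with what is drawn: `CC(C)(C)/[CH:1]=[N+:8](/C)[O-:3].C[CH:9]=[CH2:7]>>CC(C)(C)[C@@H:1]1[N:8](C)[O:3][C@@H:9](C)[CH2:7]1`. The first molecule has a carbon-nitrogen double bond between C1 and N8. A tert-butyl group sits on C1 and a methyl group on N8. O3 is bonded to N8 and carries the negative charge, and N8 carries the positive one. The second molecule is an alkene with C7 and C9 at its double bond. C7 is a bare methylene end. C9 carries a methyl group, and that is the methyl member. In the formyl member the alkene is `[CH2:7]=[CH:9]C=O`, and C9 carries a formyl group in place of the methyl group. Nothing else changes. So the change sits directly on C9, an atom that gains a bond. Two bonds must form, C1-C7 and O3-C9. I count the new ring: C1, N8, O3, C9 and C7, five atoms.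

The forecaster reasoned that the formyl group would lower the acceptor orbital of the alkene. It reasoned that a methyl group would slightly raise that level. The forecaster argued that the formyl group would polarize the double bond and make C7 a good match for C1, but that polarity match is probably mistaken, since C7 becomes electrophilic and the nucleophilic end of the nitrone is O3, not C1. The forecaster expected the formyl member to have the clearly lower barrier.

Unless something else is named, an energy here is an electronic energy at ωB97M-V/def2-TZVP on geometries from B3LYP-D3(BJ)/def2-SVP in the gas phase and a barrier is counted from the separated molecules. The blind forecast that the formyl member would have the lower barrier holds: the barrier in electronic energy above the separated molecules at ωB97M-V/def2-TZVP//B3LYP-D3(BJ)/def2-SVP in the gas phase for the methyl member, 17.3 kcal/mol, is higher than that for the formyl member, 11.1 kcal/mol. As for the size of the difference, the blind forecast of 5.0 kcal/mol for the gap by which the formyl member would lie below the other, both barriers taken in electronic energy above the separated molecules at ωB97M-V/def2-TZVP//B3LYP-D3(BJ)/def2-SVP in the gas phase, came out 1.2 kcal/mol too small, which counts as a hit. From the methyl member to the formyl member, the barrier in electronic energy above the separated molecules at ωB97M-V/def2-TZVP//B3LYP-D3(BJ)/def2-SVP in the gas phase of the formyl member lies 6.2 kcal/mol below that of the methyl member.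

I turn to the two transition states. Charges are IAO charges and bond orders are Wiberg bond orders in the IAO basis, at B3LYP-D3(BJ)/def2-SVP. The group stands on C9. The bond I ask about now is O3-C9, the one that closes on that atom. O3-C9 at the transition state of the methyl member, 2.18 Å, is shorter than that bond at the transition state of the formyl member, 2.35 Å. I take C1-C7 now, at the other alkene carbon. C1-C7 at the transition state of the formyl member, 2.06 Å, is shorter than that bond at the transition state of the methyl member, 2.20 Å. Within the formyl member, C1-C7 is further along than O3-C9 at the transition state of the formyl member. Where do the transition states stand on the path? The transition state is early in both members. And where does the step end? The reaction energy in electronic energy between the separate, relaxed molecules of the two sides at ωB97M-V/def2-TZVP//B3LYP-D3(BJ)/def2-SVP in the gas phase for the formyl member, -31.2 kcal/mol, is higher than that for the methyl member, -34.5 kcal/mol.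

Now the charges, atom by atom. O3 and C9 form one new bond, so I read those two atoms as a pair. The charge on O3 at the transition state of the methyl member, -0.46 e, is more negative than that at the transition state of the formyl member, -0.40 e. The charge on C9 at the transition state of the methyl member, -0.06 e, is more positive than that at the transition state of the formyl member, -0.17 e. I check C1 now. The charge on C1 at the transition state of the methyl member, -0.03 e, and that at the transition state of the formyl member, -0.04 e, are about the same. That leaves C7. The charge on C7 at the transition state of the methyl member, -0.33 e, is more negative than that at the transition state of the formyl member, -0.26 e. Does the barrier go with the charge on C7 at the transition state?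

In this pair the lower barrier in electronic energy above the separated molecules at ωB97M-V/def2-TZVP//B3LYP-D3(BJ)/def2-SVP in the gas phase goes with the less negative charge on C7 at the transition state.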